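A look at the drawing comes first: `c1cccc(c1)-c1[nH]c2c(c1[CH:3]=[O:10])cc(-c1cnco1)c(c2)OC.[CH:4](/[N:9]1[C@H]([C:11]([OH:1])=O)CCC1)=[CH:2]\C>>c1c(-c2ocnc2)c(cc2[nH]c(-c3ccccc3)c([C@@H:3]([C@H:2](/[CH:4]=[N+:9]3/CCC[C@H]3[C:11]([O-:1])=O)C)[OH:10])c21)OC`. C3 is the aldehyde carbon, double-bonded to O10, and it sits on the indole ring, on the carbon next to the one that bears the phenyl group. In the other partner, C2 carries a methyl group and is double-bonded to C4, and C4 sits on N9, the ring nitrogen of the proline. The ring carbon next to N9 bears the acid group, with C11 as its carbon, and H1 sits on its oxygen O1.

The step is an addition of a proline enamine to an aldehyde.

Comparing the two sides of the drawing, C3-C2 forms as a new bond. H1 sits on O1 in the reactant and on O10 in the product, so H1-O1 breaks and O10-H1 forms. In the product, C4-C2 and C3-O10 are single bonds, N9-C4 is a double bond, N9 carries a positive charge and O1 a negative one.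

How high is the barrier to this step? How much does that figure move with the kind of energy quoted? And where does the count begin?

For the figures below, the scale is gas-phase electronic energy, from the separate molecules, except where stated. A neural network potential named OrbMol v2 gave the energies and structures.

The computation shows a 9.1 kcal/mol barrier above the isolated molecules, in electronic energy. The path began from one initial conformer.

Now the kind of energy. The treatment of low modes after Grimme gives each vibration an entropy between that of a harmonic oscillator and that of a free rotor, closer to the rotor the softer the vibration, while zero-point energy and enthalpy stay harmonic. The barrier measured from the isolated molecules climbs by 14.8 kcal/mol when free energy (298 K and 1 atm, low modes after Grimme) replaces electronic energy. The step then faces a 23.9 kcal/mol barrier above the separated molecules, in free energy.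

Should the count begin with the two molecules apart, or with the two held together as one pair? From the partners' complex the electronic barrier is 12.8 kcal/mol higher than from the isolated molecules. For the pair, the figure is a 21.9 kcal/mol barrier above the two partners' complex, in electronic energy. Its free-energy counterpart is a 21.7 kcal/mol barrier above the two partners' complex, in free energy.

The step shows a reaction energy that comes to 7.4 kcal/mol from the first minimum to the last (a count that starts at the reactant complex), in electronic energy. The potential approximates ωB97M-V with def2-TZVPD. A correction fitted to DFT on related steps lowered the energy of the saddle point by three tenths of a kcal/mol. Electronic energies hold no zero-point energy, while a hydrogen moves in this step.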